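Which bonds have to be made and broken in `C[C:9]1=[CH:12][CH2:4][CH2:3][CH:2]=[C:11]1F.[CH:10]#[CH:6]>>C[c:9]1[cH:12][cH:4][cH:3][cH:2][c:11]1F.[CH2:10]=[CH2:6]`, and how firmly can its barrier be carried over to a next step of its kind?

As drawn, from left to right, this step is a transfer of two hydrogens from a cyclohexadiene to an alkyne, drawn as one step.

The bonds to be made are H4-C10 and H3-C6, and the bonds to be broken are H4-C4 and C3-H3. The cyclohexadiene is a ring of six carbons. C4 and C3 are its two neighbouring saturated members, and each carries one further hydrogen beside the one it hands over. C4 is bonded to C12, and C3 is bonded to C2. C12 is double-bonded to C9, and C2 is double-bonded to C11. C9 and C11 are neighbours: C9 bears a methyl group and C11 a fluorine atom. The alkyne consists of C10 and C6, joined by a triple bond, with one hydrogen on each. The new ring is a benzene ring, in which C4 and C3 each bear one hydrogen. The other product is ethene, with a double bond between C10 and C6 and two hydrogens on each of these carbons.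

The geometries come from B3LYP-D3(BJ)/def2-SVP; the barriers, electronic energies in the gas phase, count from the separated molecules.

This step's barrier is 27.3 kcal/mol at B3LYP/def2-SVP and 23.0 kcal/mol at B3LYP-D3(BJ)/def2-SVP: it moves by -4.3 kcal/mol.

The class's own record, 46 steps computed alike: a median move of -5.3 kcal/mol, eight of ten from -6.9 kcal/mol to -4.4 kcal/mol: this step lies over the upper end of that span.

For a next step of this class computed alike, add the class's median to its barrier at B3LYP/def2-SVP and allow 1.6 kcal/mol either way for the barrier at B3LYP-D3(BJ)/def2-SVP: no fewer than eight of ten counted steps lay within the allowance.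

This step's own barriers, 27.3 kcal/mol at B3LYP/def2-SVP and 23.0 kcal/mol at B3LYP-D3(BJ)/def2-SVP, differ by 4.3 kcal/mol; the median puts the sum at 22.0 kcal/mol, a distance of 1.0 kcal/mol: within the allowance; that allowance is the span's longer side from the median: a step can lie beyond the end nearer the median and within the allowance.

This step is not among the 46 steps counted. B3LYP-D3(BJ)/def2-SVP puts this step's barrier too low: on the same geometries ωB97M-V/def2-TZVP gives 33.9 kcal/mol.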